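`CS[C:9](=[S:4])[O:8][CH2:6][CH2:7]c1ccco1>>CS[C:9]([SH:4])=[O:8].c1coc([CH:7]=[CH2:6])c1`

`CS[C:9](=[S:4])[O:8][CH2:6][CH2:7]CC#N>>CS[C:9]([SH:4])=[O:8].N#CC[CH:7]=[CH2:6]`

Each of the two reactions drawn here, read from left to right, is a Chugaev elimination.

Both reactions share one reacting core. Each starts from a methyl xanthate ester, in which C9 carries a methylthio group, a double bond to S4 and a single bond to O8; O8 is joined to the methylene carbon C6, and C6 to C7, which bears H7. In both the 2-furyl member and the cyanomethyl member, H7-S4 forms, while H7-C7 and C6-O8 break. C7-C6 rises to a double bond, O8-C9 rises to a double bond, and C9-S4 drops to a single bond. The reacting atoms H7, S4, C9, O8, C6 and C7 form a ring of six atoms at the transition state. The one group that is changed stands on C7, an atom that loses its bond to H7: the 2-furyl member has a furan ring joined there through the ring carbon beside the ring oxygen, and the cyanomethyl member has a methylene carbon there that carries the cyano group. Each reaction gives two products. One is common to both members: the thiol in which S4 holds the former H7 and C9 holds O8 by a double bond, with the methylthio group still in place. The other is an alkene with a methylene end at C6 and the changed group on C7, a vinylfuran for the 2-furyl member and an unsaturated nitrile for the cyanomethyl member.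

The zero of both barriers is the reactant at its lowest located minimum; one set of geometries, from the gas phase, serves both media; the kind of energy and the level stay the same throughout: electronic energy, at B3LYP-D3(BJ)/def2-SVP; at 1.0 kcal/mol or less a gap counts as too close to call.

For the 2-furyl member the barrier in the gas phase is 39.8 kcal/mol, for the cyanomethyl member it is 41.0 kcal/mol; between the two lies a gap of 1.2 kcal/mol, the 2-furyl member being the lower.

In a conductor-like polarizable continuum model of toluene one finds a barrier of 39.5 kcal/mol for the 2-furyl member and of 40.4 kcal/mol for the cyanomethyl member: 0.9 kcal/mol apart, and so too close to call.

The change from the gas phase to the conductor-like model of toluene moves the 2-furyl member's barrier by -0.3 kcal/mol and the cyanomethyl member's by -0.6 kcal/mol; the gap between the two, counted as the cyanomethyl member's barrier less the 2-furyl member's, changes from +1.2 kcal/mol to +0.9 kcal/mol, by 0.3 kcal/mol.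

Over 75 counted pairs, made of 92 reactions of this class, the sizes of the moves have these medians: 0.8 kcal/mol for a barrier, 0.3 kcal/mol for a gap; for eight of ten gaps the move is 0.6 kcal/mol or less; among the 56 pairs with a called gap in the gas phase the order is the same in the conductor-like model of toluene for 51, the other way round for none and too close to call for 5; this pair is among those counted.

For a further pair of this class, what the gap is in the gas phase serves as the estimate in the conductor-like model of toluene, and 0.6 kcal/mol is what eight of ten keep within; a single barrier is another matter: its median move, 0.8 kcal/mol, is at least twice the gap's, 0.3 kcal/mol; how true the continuum model is lies outside these numbers.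

Here the gap moves by 0.3 kcal/mol and so lies within the 0.6 kcal/mol that eight of ten keep; the order of the two is called in the gas phase and too close to call in the conductor-like model of toluene.

How often such an estimate holds was counted on some computed cases of the class; for further cases it may hold less often.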